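What happens to the atoms of this urea when the molecule comes apart, and how high is the barrier of that step?

Let us take the reaction as drawn: `C=[C:4](C)[N:5](O)[C:6](=[O:7])[NH2:1]>>C=[C:4](C)[NH2:1].O[N:5]=[C:6]=[O:7]`. A class here gathers steps in which the same bonds change; in this step a carbon-nitrogen bond forms, two carbon-nitrogen bonds break and a carbon-nitrogen single bond becomes a double bond; its fellow members are steps that start from one molecule, from a public data set, recomputed here. The class takes in which changing bonds share an atom and leaves out all else in a structure; in size the members go up to 10 non-hydrogen atoms.

Start with the groups at the reacting atoms. The reactant, `C=[C:4](C)[N:5](O)[C:6]([NH2:1])=[O:7]`, is a urea with two nitrogens of different kinds. C4 is an alkene carbon: it carries a methylene end through a double bond, a methyl group, and N5. N5 is the nitrogen between C4 and C6, and it also bears a hydroxy group. C6 is the carbonyl carbon of the urea, double-bonded to O7 and single-bonded to N1. N1 is the second nitrogen, an amino group at the end of the chain, with hydrogens as its only other partners.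

Now the bonds. The new bond is C4-N1, which joins the amino nitrogen to the alkene carbon. Two bonds break: N5-C4 and C6-N1. N5-C6 rises to a double bond. At the saddle point C4, N5, C6 and N1 form a ring of four atoms, and O7 lies outside it. One molecule gives two. The first product, `C=[C:4](C)[NH2:1]`, is an enamine: C4 now bears the amino group where N5 stood. The second product, `[O:7]=[C:6]=[N:5]O`, is an isocyanate: C6 is double-bonded to N5 and to O7, and the hydroxy group stands on N5.

B3LYP-D3(BJ)/def2-SVP for energies, geometries and harmonic frequencies alike, an ideal gas at 298.15 K and 1 atm; in this class one molecule passes through the saddle point, and barriers count from the minimum at the reactant end of the path. Zero-point energy, thermal enthalpy and entropy all change on the way up; the first two changes, and minus the temperature times the third, make the electronic barrier a free energy of activation. This step has an electronic barrier of 75.6 kcal/mol; in free energy it stands at 73.4 kcal/mol: a correction of -2.2 kcal/mol. By itself the entropy term is -0.2 kcal/mol: on one molecule's way to the saddle point, translation and nearly all rotation stay as they were. 156 steps of the class are counted: their median correction is -1.9 kcal/mol, and four of five run from -3.6 kcal/mol to -0.6 kcal/mol; this step's correction lies inside that range. A margin of 1.7 kcal/mol around the electronic barrier less 1.9 kcal/mol took in at least four in five of these steps: keep it for a further step. For this step the median correction gives 73.7 kcal/mol, the computed barrier 73.4 kcal/mol: a gap of 0.3 kcal/mol, inside the margin.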